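How high is the barrier when an aniline nitrogen attacks an alkyne held by gold? Let us put the step on the board: `[Au+:5]<-1(<-[P:1](c2ccccc2)(C)C)<-[C:3](C)#[C:4]1c1c(cc(Nc2nccc(-c3ccccn3)n2)cc1)[NH2:2]>>[Au:5]([C:4]1c2ccc(cc2[NH2+:2][C:3]=1C)Nc1nccc(-c2ncccc2)n1)<-[P:1](C)(C)c1ccccc1`

On the left we see a gold cation holding the alkyne side-on, with a methyl group on C3 and the aromatic ring on C4. N2 sits on the ring carbon next to the one bearing C4, and the amine across the ring from C4 carries a pyrimidine ring, which in turn bears a pyridine ring. At the start Au5 holds dimethylphenylphosphine. The source of both geometries and energies is OrbMol v2, which is a neural network potential. As drawn, C3-N2 forms while Au5-C3 breaks. What happens here is the attack of an ortho heteroatom on an aryl alkyne bound to gold. Let us hear a forecast for this step.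

The forecaster was given the drawing, the kind of step, the method and a note on the starting form, but no number. The forecaster began with the metal: a compact, strongly donating phosphine left the gold cation a fairly good but not extreme activator of the alkyne, with little crowding near C3 or C4. The forecaster judged N2 a weak nucleophile, an aniline nitrogen sharing its lone pair with the ring, and reasoned that it had to reach C3 through a strained endo closure that demanded a bending of the alkyne which gold had only partly provided. It also reasoned that the anilino group para to the alkyne pushed electron density toward C4, and that positive character therefore gathered at the benzylic carbon rather than at C3, a mild mismatch that the methyl on C3 only partly offset. Gold, the forecaster reasoned, had to slip toward C4 as C3 came under attack. The finished ring kept its proton pair on N2, a tetrahedral ammonium with no lone pair to share, and it gained no aromatic stabilisation, while the new sigma bond and the strong bond from gold to the vinyl carbon seemed unable to pay for a localised charge in the gas phase. From this the forecaster expected a mildly uphill step, a fairly late saddle point and a moderate barrier.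

Now we open the calculation. OrbMol v2 approximates ωB97M-V/def2-TZVPD, and a small network trained at that level on like steps corrected its electronic energies. The system carries a single positive charge in all, and no counterion was included. Counting starts at the starting minimum, in gas-phase electronic energy, where nothing else is named. We read a 15.2 kcal/mol barrier in electronic energy. One initial conformer underlies the barrier. The electronic energies hold no zero-point energy. Beside it we write a barrier that comes to 17.3 kcal/mol in free energy (298 K, one atmosphere, low modes after Grimme). Thermal terms come from the potential without the correction. The step ends 6.7 kcal/mol below its start in electronic energy, and in free energy at 298 K, end minus start is -0.6 kcal/mol. We also note 21.9 kcal/mol in electronic energy for the reverse step.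

Let us track the atoms at the reacting centre. C3-N2 is 2.33 Å at the top and 1.52 Å at the finish. Au5-C3 runs from 2.21 Å at the outset to 2.72 Å at the top and to 3.06 Å at the finish. Au5-C4 passes from 2.39 Å through 2.11 Å at the top to 2.07 Å. C4-C3 passes from 1.23 Å at the outset to 1.26 Å at the top and to 1.34 Å at the finish. The angle Au5-C4-C3 is 67° at the outset, 105° at the top and 127° at the finish. Then we turn to the metal and its ligand. The angle P1-Au5-C4 goes from 176° at the top to 179° at the finish. At the outset Au5-P1 is 2.30 Å, at the top 2.30 Å, at the finish 2.31 Å.

Now the forecast goes up beside these results. The guess of 17.0 kcal/mol for the barrier in electronic energy came out 1.8 kcal/mol too high. On the end minus the start in electronic energy the forecaster said 4.0 kcal/mol, which is 10.7 kcal/mol too high. For C3-N2 at the transition state the guess was 1.95 Å, 0.38 Å too short. The forecast of 2.62 Å for Au5-C3 in the transition state lay 0.10 Å too short.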